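A thiadiazine dioxide ring forms the core of `c1ccccc1CN1S(=O)(=O)[N:2]=[C:5]([C:7](=[O:1])[NH:6][c:8]2cccc[cH:3]2)C=C1c1ccc(cc1)Cl`, molecule A: its sulfur holds both oxo groups, the ring nitrogen other than N2 carries a benzyl group, the neighbouring ring carbon carries a chlorophenyl ring, and C5, bonded to N2, carries the amide carbon C7, whose nitrogen N6 holds H6 and a phenyl ring through C8. In `c1(cc(C)n(n1)Cc1sc([C:9]([NH:11][c:13]2[cH:12]cc(F)cc2C)=[O:14])cc1)C`, molecule B, a thiophene ring is joined through a methylene bridge to a ring nitrogen of a dimethylpyrazole ring, and the thiophene carbon on the far side of sulfur carries the amide carbon C9, whose nitrogen N11 holds H11 and a fluorine- and methyl-bearing benzene ring through C13.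

In each the step is a rotation around the bond from carbon to nitrogen in an N-aryl amide. Alike at the moving part are the carbonyl on a heterocyclic ring carbon and the nitrogen bearing a hydrogen and an aryl ring. The source of both energies and geometries is a neural network potential named OrbMol v2. The differences there lie on both sides of the axis: C5 of molecule A sits beside the ring nitrogen N2, C9 of molecule B sits beside the thiophene sulfur, and the ring carbon bonded to C13 carries a methyl group, whereas the ring of C8 bears only hydrogens.

Numbers mean gas-phase electronic energy, counted from the first minimum. The path of the first amide crosses a saddle point 17.4 kcal/mol above the start for molecule A. Each barrier comes from one starting conformer only. The end of molecule A lies 6.2 kcal/mol above the start, leaving a barrier of 11.2 kcal/mol for the way back of molecule A. The side of O1 of molecule A is held by C8 before the turn and by H6 after the turn. The torsion angle O1-C7-N6-H6 of molecule A goes from about 180° before the turn to 113° in the transition structure and to about -5° after the turn. At the transition state the torsion O1-C7-N6-C8 of molecule A comes to -122°; it is about 0° before the turn and about -165° after the turn. At the saddle point both groups on N6 of molecule A lean away from O1, one on each face of the carbonyl plane. Before the turn C7-N6 of molecule A is 1.35 Å, at the transition state 1.43 Å, after the turn 1.36 Å, and the angle sum at N6 of molecule A moves from 360° through about 335° in the transition structure to 357°. C7-O1 of molecule A reads 1.20 Å at the saddle point, against 1.21 Å before the turn and 1.21 Å after the turn. The distance H6···N2 of molecule A moves from 2.1 Å through 2.6 Å in the transition structure to 3.9 Å. A turn about N6-C8 of molecule A comes with the motion, and the departure from flat about N6-C8 of molecule A is about 10° before the turn, about 50° at the saddle and about 80° after the turn. A turn about C7-C5 of molecule A comes with the motion.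

The thiophene amide climbs over a saddle point 12.3 kcal/mol above the start for molecule B. The step of molecule B ends 1.4 kcal/mol above its start, with 10.9 kcal/mol for the reverse step of molecule B remaining. C13 and H11 of molecule B trade places: C13 is on the side of O14 before the turn, H11 after the turn. At the transition state the dihedral angle O14-C9-N11-H11 of molecule B comes to 70°; it is about 175° before the turn and about 0° after the turn. Before the turn the torsion O14-C9-N11-C13 of molecule B is about 0°, at the saddle point -60°, after the turn about -160°. At the transition state both groups on N11 of molecule B lean toward O14, one on each face of the carbonyl plane. C9-N11 of molecule B goes from 1.37 Å before the turn to 1.45 Å at the saddle and to 1.37 Å after the turn, and at the saddle point the sum of the three bond angles at N11 of molecule B comes to about 340°; it is 360° before the turn and 357° after the turn. C9-O14 of molecule B is 1.22 Å before the turn, 1.20 Å in the transition structure and 1.22 Å after the turn. N11-C13 of molecule B turns as well on the way, and the tilt about N11-C13, counted from flat, of molecule B reads about 30° at the saddle point, against about 5° before the turn and about 60° after the turn.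

Each molecule has one computed transition state here, and others may exist. Both sets of figures come from the same treatment. The potential was fitted to ωB97M-V with def2-TZVPD. Side by side, the saddle points give the final figure. From molecule B to molecule A the barrier goes up by 5.1 kcal/mol. Beside the amide, molecule A has N2 and molecule B has the thiophene sulfur and the methyl-bearing aryl ring. These are different molecules, so a gap in barrier need not come from the axis alone.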